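In `c1ccc(C[N+:7]([CH-:5][CH:9]=[CH2:4])=[CH2:2])cc1>>c1ccc(C[N:7]2[CH:5]=[CH:9][CH2:4][CH2:2]2)cc1`, the bond to make is C2-C4, and no sigma bond has to be broken. As drawn, from left to right, this step is a 1,5-electrocyclisation of a C-vinyl azomethine ylide. The left-hand molecule is an open chain of five atoms, C2, N7, C5, C9 and C4, with a benzyl group on N7. Its drawing puts a formal positive charge on N7 and a formal negative charge on C5. The two carbons that meet are both methylene ends: C2 is held by a double bond to N7, and C4 is held by a double bond to C9. The right-hand molecule is neutral and is also a single molecule, a five-membered ring of N7, C5, C9, C4 and C2. C2-C4 is the new bond that closes this ring. N7-C2 drops to a single bond. C9-C4 drops to a single bond as well. C5-C9 rises to a double bond, the one double bond in the new ring. The formal charges on N7 and C5 are both gone on the product side, where N7 is a neutral amine nitrogen and C5 a neutral alkene carbon. The class is one in which one molecule becomes another; a single level serves throughout, B3LYP-D3(BJ)/def2-SVP in the gas phase, for geometries and harmonic frequencies too; each reaction energy is the difference between the reactant and the product, each at its lowest located minimum: what the product side has, less what the reactant side has; 298.15 K, every species an ideal gas at 1 atm. For this step the calculation gives a reaction energy of -37.2 kcal/mol in electronic energy and of -34.2 kcal/mol in free energy: its correction is +3.0 kcal/mol. By itself the entropy term is +1.8 kcal/mol: no molecule is gained or lost, so little free motion is traded for vibration or back; zero-point energy and thermal enthalpy make up the other +1.2 kcal/mol of the correction. Across all classes, over 14,077 computed steps in which one molecule becomes another (none larger than 26 non-hydrogen atoms), 0.0 kcal/mol is the median correction, and from -1.7 kcal/mol to +2.8 kcal/mol lie four in five; so a step of no known class is estimated by its electronic reaction energy unchanged, with 2.8 kcal/mol as the margin. Within the class, over 124 counted steps, the correction has its median at +2.7 kcal/mol; +2.1 kcal/mol to +3.2 kcal/mol holds four of five; this step's own correction lies inside that range. Knowing the class sharpens the estimate: add 2.7 kcal/mol to the electronic reaction energy of a further step to reach the one in free energy, margin 0.6 kcal/mol, that range's farthest reach from its median; the two margins come from how far the corrections scatter; the error of the level itself is in neither. Worked on this step, the rule by the count of molecules keeps -37.2 kcal/mol; computed: -34.2 kcal/mol; 3.0 kcal/mol apart, outside the count's margin of 2.8 kcal/mol. The class's rule, worked likewise: -37.2 kcal/mol plus 2.7 kcal/mol gives -34.5 kcal/mol, 0.3 kcal/mol from the computed -34.2 kcal/mol, inside the class's margin of 0.6 kcal/mol; the nearer estimate is the class's.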